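`C=C[N+:7](C)([O-:2])[C:6](C)(C)C`

Both members are tertiary amine oxides in which N7 bears four groups: the oxide oxygen O2, a methyl group, the tert-butyl carbon C6, and one further substituent. The reactant of the vinyl member is `C=C[N+:7](C)([O-:2])[C:6](C)(C)C` and that of the isopropyl member is `CC(C)[N+:7](C)([O-:2])[C:6](C)(C)C`. Between reactant and product C6-N7 breaks and C6-O2 forms, and the three reacting atoms make up a three-membered ring at the saddle point. The one group that differs sits directly on N7, an atom that gives up a bond. It is one bond removed from O2 and from C6. In the product, `C=CN(C)OC(C)(C)C` or `CC(C)N(C)OC(C)(C)C`, the nitrogen is neutral and carries three groups.

From the structures one would expect the substituent to act through what nitrogen becomes at the saddle point. The forecaster reasoned that the quaternary nitrogen of the reactant offers the vinyl group no lone pair to conjugate with. It reasoned that electron density would appear on nitrogen as the tert-butyl group departs, and that the vinyl group could delocalise that density. The forecaster judged the relief gained by the branched isopropyl group to be a lesser contribution. The conjugative stabilisation was therefore expected to prevail.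

As to the convention for the energies, barriers are counted from the reactant as the data set optimised it on its own; unless something else is named they are given in electronic energy, in the gas phase, at B3LYP-D3/TZVP. The energies are the RGD1 data set's own, at B3LYP-D3/TZVP; the set assigned each saddle point to its reaction with a trained classifier and reports no path followed from any of them at a DFT level; bond orders and charges are ours, at B3LYP-D3(BJ)/def2-SVP on the data set's geometries. On which member sits where: the blind forecast that the vinyl member would have the lower barrier holds: the barrier in electronic energy at B3LYP-D3/TZVP in the gas phase (above the reactant as the data set optimised it on its own) for the vinyl member, 43.4 kcal/mol, is lower than that for the isopropyl member, 49.9 kcal/mol. The calculation gives the difference directly: the barrier in electronic energy at B3LYP-D3/TZVP in the gas phase (above the reactant as the data set optimised it on its own) of the isopropyl member lies 6.5 kcal/mol above that of the vinyl member. On the size of that difference: the blind forecast of 3.0 kcal/mol for the gap by which the vinyl member would lie below the other, both barriers taken in electronic energy at B3LYP-D3/TZVP in the gas phase (above the reactant as the data set optimised it on its own), came out 3.5 kcal/mol too small.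

The two saddle points can now be set side by side. On terms, by bond order is meant the Wiberg bond order in the IAO basis, by charge the IAO charge, at B3LYP-D3(BJ)/def2-SVP on the data set's geometries. The substituent stands on N7. The bond to ask about next is the one that N7 gives up, and the calculation finds that C6-N7 at the transition state of the vinyl member, 2.15 Å, is longer than that bond at the transition state of the isopropyl member, 2.08 Å. For the bond to oxygen, C6-O2 at the transition state of the vinyl member, 2.18 Å, is longer than that bond at the transition state of the isopropyl member, 2.13 Å. Within each member the two bonds can be weighed against one another: at the transition state of the vinyl member, C6-O2 is less advanced than C6-N7, and at the transition state of the isopropyl member, C6-O2 is less advanced than C6-N7. In the calculation the transition state is central in both members.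

The charges on the reacting atoms come next. On the nitrogen that carries the varied group, the charge on N7 at the transition state of the isopropyl member, -0.01 e, is more negative than that at the transition state of the vinyl member, 0.04 e. On the migrating carbon, the charge on C6 at the transition state of the vinyl member, 0.30 e, and that at the transition state of the isopropyl member, 0.30 e, are about the same. The oxygen carries -0.64 e on O2 at the transition state of the vinyl member, against -0.66 e on O2 at the transition state of the isopropyl member. For the energy change across the step, the calculation finds that the reaction energy in electronic energy at B3LYP-D3/TZVP in the gas phase (between the molecules of the two sides, each as the data set optimised it on its own) for the isopropyl member, -21.8 kcal/mol, is higher than that for the vinyl member, -23.0 kcal/mol.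

How does the barrier go with the C6-N7 distance at the transition state in this pair? In this pair the lower barrier in electronic energy at B3LYP-D3/TZVP in the gas phase goes with the longer C6-N7 distance at the transition state.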